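`[H]/N=[CH:5]\[CH2:4][C:3](=O)[CH2:2]O`

Start with what hangs on the reacting carbons. C3 is a ketone carbon. On one side it bears C2, a methylene carrying a hydroxyl group; on the other side it bears C4, a bare methylene. C4 leads on to C5, the carbon of an imine whose nitrogen carries only a hydrogen. The step as drawn is `[H]/N=[CH:5]\[CH2:4][C:3](=O)[CH2:2]O>>[H]/N=[CH:5]\[CH2:2]O.O=[C:3]=[CH2:4]`. Reading across the arrow, the C2-C5 bond forms, C2-C3 and C4-C5 both break, and C3-C4 rises to a double bond. The hydroxymethyl end moves from the ketone carbon onto the imine carbon, and C3 and C4 leave as ketene, `C=C=O`, next to the imine alcohol `[H]/N=C\CO`. At the transition state the reacting atoms form a ring of four atoms.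

From these structures alone the forecaster reasoned that a saturated carbon migrating across such a ring would be electronically forbidden in the simple orbital picture. Nothing here should bring the barrier down to the range of ordinary pericyclic steps. The forecaster expected the products to lie uphill of the ketone, so it reasoned that the transition state should sit late on the path. The forecaster pictured C2-C3 lengthening first and the C2-C5 contact developing behind it. Only once that bridge stood should C4-C5 let go. That would make a single transition state crossed in two stages, a migration and then an expulsion.

Now the calculation. For everything below, the level is B3LYP-D3(BJ)/def2-SVP in the gas phase and the energies are given in electronic energy, unless something else is named; a barrier is counted from the minimum at the reactant end of the path. The charges are IAO charges and the bond orders are of Wiberg's kind, in the IAO basis.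

Where does the transition state lie, and how do C2-C5, C2-C3 and C4-C5 stand there? At 54% of the stretch of the path in which the bonds change the electronic energy at B3LYP-D3(BJ)/def2-SVP in the gas phase is 89.9 kcal/mol above the minimum at the reactant end of the path, with C2-C5 at 1.86 Å (bond order 0.63), C2-C3 at 2.42 Å (0.15), C4-C5 at 1.58 Å (0.85). As for the position of this saddle point, the blind forecast that the transition state would be late does not hold: the three forming and breaking bonds have made 54% of their change in bond order at the transition state, on average: by that measure (under 40% early, over 60% late) it is central; where it lies on the way, in per cent of the stretch, is another measure. In the calculation this pass carries a barrier in electronic energy above the minimum at the reactant end of the path at ωB97M-V/def2-TZVP//B3LYP-D3(BJ)/def2-SVP in the gas phase that comes to 94.3 kcal/mol. Beside it stands a barrier in electronic energy above the minimum at the reactant end of the path at B3LYP-D3(BJ)/def2-SVP in the gas phase that comes to 89.9 kcal/mol. The blind forecast of 60.0 kcal/mol for the barrier in electronic energy above the minimum at the reactant end of the path at B3LYP-D3(BJ)/def2-SVP in the gas phase came out 29.9 kcal/mol too low.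

And do the bonds change together or one after the other? Along the path C2-C3 changes before C4-C5, and along the path C4-C5 lags behind C2-C5. On the sequence of C2-C3 and C2-C5, the blind forecast that C2-C3 would change before C2-C5 along the path has the numbers leaning in its favour: they put C2-C3 ahead, though not by enough on every measure for a firm call. The forecast that the path would run in two stages does not hold: the path has a single stage.

Now look again at C4-C5 and C2-C5: at 100% of the stretch of the path in which the bonds change the electronic energy at B3LYP-D3(BJ)/def2-SVP in the gas phase is 46.3 kcal/mol above the minimum at the reactant end of the path, with C2-C5 at 1.53 Å (bond order 0.98), C2-C3 at 2.88 Å (0.00), C4-C5 at 2.22 Å (0.14). The point at 100% of that stretch is not the path's end: its energy stands 25.6 kcal/mol above the minimum at the product end of the path. The calculation gives a reaction energy in electronic energy between the minima at the two ends of the path at B3LYP-D3(BJ)/def2-SVP in the gas phase that comes to 20.7 kcal/mol.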